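Three groups sit on the two ring carbons of the reactant in `CN(C)[C:8]1=[N:2][C:1]1(C)[CH2:7]C>>CN(C)[C:8]1([CH2:7]C)[N:2]=[C:1]1C`: a dimethylamino group on C8, and a methyl group and an ethyl group on C1, the ethyl group attached through its methylene carbon C7. In this step a carbon-carbon bond forms, a carbon-carbon bond breaks, a carbon-nitrogen single bond becomes a double bond and a carbon-nitrogen double bond becomes a single bond; the steps of its class, steps that start from one molecule, taken from two public data sets and computed anew, all share this pattern of bonds between the same elements. The class takes in which changing bonds share an atom and leaves out all else in a structure; in size the members go up to 10 non-hydrogen atoms. The ring of the reactant `C[CH2:7][C:1]1(C)[N:2]=[C:8]1N(C)C` has three atoms, C1, N2 and C8, and holds one double bond, between C8 and N2. C1 is the saturated ring carbon and carries no hydrogen, while N2 carries no substituent. C7 bears two hydrogens and the terminal methyl group of the ethyl chain. C1 and C8 are neighbours in the ring, so the ethyl group changes place between two adjacent atoms. Reactant and product are neutral isomers. In the step, C1-C7 breaks and C7-C8 forms, and C7 is the atom through which the ethyl group is bound on both sides of the arrow. C8-N2 drops to a single bond, and C1-N2 rises to a double bond. In the product `C[CH2:7][C:8]1(N(C)C)[N:2]=[C:1]1C`, the ring double bond lies between C1 and N2; C8 is now the saturated ring carbon, bearing the dimethylamino and ethyl groups, and C1 bears the methyl group as its one substituent. Measured from the minimum at the reactant end of the path, the two barriers share one level, B3LYP-D3(BJ)/def2-SVP, which also gave geometries and harmonic frequencies; the gas counts as ideal, 1 atm, 298.15 K; in this class one molecule passes through the saddle point. The Gibbs free energy of activation is the electronic barrier plus the changes in zero-point energy and thermal enthalpy, plus the entropy term, which is minus the temperature times the change in entropy. This step has an electronic barrier of 80.6 kcal/mol; in free energy it stands at 77.4 kcal/mol: a correction of -3.2 kcal/mol. Over 139 counted steps of the class: a median correction of -2.2 kcal/mol, -4.0 kcal/mol to -0.6 kcal/mol for four in five; this step's correction lies inside that range. The rule to carry over: electronic barrier less 2.2 kcal/mol gives the barrier in free energy, within 1.8 kcal/mol for at least four in five counted steps. For this step the median correction gives 78.4 kcal/mol, the computed barrier 77.4 kcal/mol: a gap of 1.0 kcal/mol, inside the margin.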